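Which bonds have to be made and broken between the labelled atoms in `CO[C@:5]1(C(C)C)[CH:7]=[CH:6][C:4]1=O>>CO/[C:5](C(C)C)=[CH:7]/[CH:6]=[C:4]=O`, and what barrier goes with this step? The step drawn here, read from left to right, is an electrocyclic ring opening of a cyclobutenone to a vinylketene. The one bond that breaks is C4-C5, and no two atoms that stood apart become bonded. C4-C6 rises to a double bond, C7-C5 rises to a double bond, and C6-C7 drops to a single bond. The reactant is a four-membered ring of the carbons C4, C5, C7 and C6, with C4 as its carbonyl carbon. C5 carries a methoxy group and an isopropyl group, bears no hydrogen and is the stereocentre of the reactant. C6 and C7 carry one hydrogen each. The product is an open chain with the ketene unit at one end, where C4 holds its oxygen and C6 by two double bonds. At the other end stands C5 with both of its substituents, and it is no longer a stereocentre. As drawn, the methoxy group on C5 stands trans to C6 across C7-C5. The zero of every barrier is the reactant at its lowest located minimum; barriers are told in electronic energy, at B3LYP-D3(BJ)/def2-SVP; the geometries are those optimised in the gas phase, and a solvent model enters by single-point energies on them. For this step a barrier of 24.2 kcal/mol in the gas phase stands beside one of 25.1 kcal/mol in a conductor-like polarizable continuum model of acetonitrile; that makes a shift of +0.9 kcal/mol. Looking at all 919 counted steps of this class, a median shift of +1.4 kcal/mol is found, and a span of +0.4 kcal/mol to +2.1 kcal/mol for eight of ten; this step is one of the counted; it lies within that span. Where a further step of this class comes in, its barrier in the gas phase plus 1.4 kcal/mol stands for the one in the conductor-like model of acetonitrile; the margin that goes with the estimate is 1.0 kcal/mol, the span's greatest distance from the median; what the margin covers is the shift's spread among the counted steps, not a model's error; the margin of this class is larger than half of its median shift (1.0 kcal/mol against 1.4 kcal/mol): in eight of ten counted steps the barrier shifts the same way, by +0.4 kcal/mol at one end and +2.1 kcal/mol at the other. Worked through for this step, 24.2 kcal/mol plus 1.4 kcal/mol equals 25.6 kcal/mol, and the calculation in the conductor-like model of acetonitrile has 25.1 kcal/mol; the gap, 0.5 kcal/mol, lies inside the margin; without the 1.4 kcal/mol of the rule the gap is 0.9 kcal/mol.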